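A: What the forecaster could see were the drawn structures, the list of bonds that change, the level, the medium and the question asked; what it could not see was any number from the calculation. The reaction as drawn is `C=[C:9]([O:8]C)/[CH:5]=[CH:2]\C#N>>C=[C:9]=[CH:5][CH:2](C#N)[O:8]C`.

B: Read it for me from the left. What sits where?

A: C9 carries the methoxy oxygen O8 and a methylene end, and it is joined to C5. C5 is double-bonded to C2, and C2 bears the cyano group. On the right, O8 is bonded to C2, and C9 is the central carbon of an allene, with C5 as its neighbour.

B: Which bonds change, then?

A: C2-O8 forms and C9-O8 breaks, so the methoxy group passes from one end of a three-carbon chain to the other. C5-C2 drops to a single bond and C9-C5 rises to a double bond.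

B: How did the forecaster imagine that passage?

A: The forecaster pictured a bridged arrangement with O8 partly bonded to C9 and C2 at once, in a ring of four atoms. It reasoned that the carbon chain would take on allyl-cation character and the oxygen alkoxide character.

B: And the climb to get there?

A: The forecaster judged a concerted shift of this kind to be electronically disfavoured. It thought the cyano group would work against the cationic character on the chain. It reasoned that methoxy would be a modest migrating group. The forecaster argued that the conjugation of the reactant would be lost in the allene, so the step should be uphill. It concluded that a forbidden topology and an uphill drive would combine against the step.

B: What shape did it expect at the top?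

A: The forecaster expected O8 to lie nearly equidistant from C9 and C2. It reasoned, mistakenly, that an uphill step would leave the forming bond slightly the longer of the two; by Hammond's postulate, such a step favours a later transition state and so a shorter forming bond. From that near-symmetry it concluded that the transition state would be central.

B: Over to the calculation. What kind of point does it locate?

A: The saddle point has a single imaginary frequency of 534i cm-1. The path has a single stage. Within that mode, C2-O8 makes up 48% of the stretching of the two forming and breaking bonds in the imaginary mode, and C9-O8 makes up 52% of the stretching of the two forming and breaking bonds in the imaginary mode.

B: Take the forming bond.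

A: The optimised structure has a C2-O8 distance of 2.03 Å at the transition state; the forecast of 2.05 Å for C2-O8 was 0.02 Å too long, which counts as a hit. The finished bond comes to a C2-O8 distance of 1.40 Å at the product end of the path.

B: And the bond that breaks?

A: It opens with a C9-O8 distance of 1.35 Å at the reactant end of the path. The saddle point has a C9-O8 distance of 2.05 Å at the transition state; the forecast of 2.00 Å for C9-O8 was 0.05 Å too short, which counts as a hit. C2-O8 at the transition state, 2.03 Å, and C9-O8, 2.05 Å, are about the same.

B: Lengths leave the electrons out. What else is there?

A: Charges are IAO charges and bond orders are Wiberg bond orders in the IAO basis, at B3LYP-D3(BJ)/def2-SVP. The calculation finds a bond order of 0.43 for C2-O8 at the transition state and a bond order of 0.37 for C9-O8. Along the carbon chain there is a bond order of 1.32 for C5-C2 and a bond order of 1.49 for C9-C5.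

B: What do the atoms in play carry?

A: The oxygen opens with -0.31 e on O8 at the reactant end of the path, then has -0.44 e on O8 at the transition state. The carbon receiving it opens with -0.18 e on C2 at the reactant end of the path, then has 0.00 e on C2 at the transition state. The carbon it leaves opens with 0.21 e on C9 at the reactant end of the path, then has 0.18 e on C9 at the transition state.

B: How far along are the two carbon-oxygen bonds?

A: C2-O8 has made 43% of its change in bond order, and C9-O8 has made 66% of its change in bond order. At the transition state, C2-O8 is less advanced than C9-O8. The two forming and breaking bonds have made 54% of their change in bond order on average at the transition state, and the calculation adds a synchronicity of 0.79 at the transition state. The blind forecast that the transition state would be central holds: the transition state is central.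

B: Now the energy. What is it counted from?

A: Barriers are counted from the minimum at the reactant end of the path; unless something else is named they are given in electronic energy, in the gas phase, at ωB97M-V/def2-TZVP//B3LYP-D3(BJ)/def2-SVP. The two ends of the path are separated by a reaction energy of 23.4 kcal/mol in electronic energy between the minima at the two ends of the path at ωB97M-V/def2-TZVP//B3LYP-D3(BJ)/def2-SVP in the gas phase.

B: And how high is the saddle point?

A: In the calculation, on the geometries optimised at B3LYP-D3(BJ)/def2-SVP, the saddle point's and those of the minima on both sides, the barrier in electronic energy above the minimum at the reactant end of the path in the gas phase comes to 83.9 kcal/mol at B3LYP-D3(BJ)/def2-SVP, 91.3 kcal/mol at M06-2X/def2-TZVP and 86.1 kcal/mol at ωB97M-V/def2-TZVP. The blind forecast of 44.0 kcal/mol for the barrier in electronic energy above the minimum at the reactant end of the path at ωB97M-V/def2-TZVP//B3LYP-D3(BJ)/def2-SVP in the gas phase was 42.1 kcal/mol too low.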